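What has to happen in the step `C[CH:7](C)[CH:2]=O.N/[CH:6]=[CH:8]\N>>C[CH:7](C)[CH:6](N)[CH:8](N)[CH:2]=O`, and what do two kinds of calculation give for its barrier?

Start with the bonds. Two have to be made, C7-C6 and C2-C8, and one has to be broken, C7-C2. By its class are meant the steps of two public data sets, computed anew, that share its pattern of bonds formed, broken and changed in order between the same elements.

Now take the molecules one at a time, as drawn. In `C[CH:7](C)[CH:2]=O`, an aldehyde, C2 is the aldehyde carbon: it bears the oxygen through a double bond, one hydrogen, and C7. C7 bears two methyl groups, one hydrogen, and C2, so the bond to be broken joins the aldehyde carbon to the branching carbon of the same molecule. The other molecule, `N/[CH:6]=[CH:8]\N`, is an ethene with one amino group on each carbon. C6 and C8 are joined by a double bond, each of them bears one amino group and one hydrogen, and the two amino groups are drawn cis. Neither molecule carries a formal charge, and neither holds a ring.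

Four atoms take part: C7 and C2 from the aldehyde, C6 and C8 from the ethene. C7-C2 breaks, C7-C6 forms at one end of the ethene unit, and C2-C8 forms at the other, all in the same step. C8-C6 drops to a single bond. At the saddle point these reacting atoms form a ring of four atoms. The methyl groups, the amino groups, the hydrogens and the carbon-oxygen double bond stay where they are drawn. The product, `C[CH:7](C)[CH:6](N)[CH:8](N)[CH:2]=O`, is an open chain: C6 now bears C7 beside its amino group and hydrogen, and C8 now bears the aldehyde carbon C2 beside its own.

Electronic energies in the gas phase, barriers from the separated molecules; both levels on geometries from B3LYP-D3(BJ)/def2-SVP. From M06-2X/def2-TZVP to ωB97M-V/def2-TZVP this step's barrier goes from 53.9 kcal/mol to 53.8 kcal/mol: by -0.1 kcal/mol. Eight of ten of the 189 steps of its class computed alike show a move between -1.0 kcal/mol and +1.5 kcal/mol, with a median of +0.1 kcal/mol: this step lies inside that span. A small median move, +0.1 kcal/mol: what counts on a next step of this class computed alike is the allowance, 1.4 kcal/mol around the barrier at M06-2X/def2-TZVP with the median added: it held in eight of ten or more of these steps. On this step itself 53.9 kcal/mol with the median added gives 54.0 kcal/mol, 0.2 kcal/mol from the 53.8 kcal/mol at ωB97M-V/def2-TZVP: within that allowance; taken as it is, the barrier at M06-2X/def2-TZVP misses that at ωB97M-V/def2-TZVP by 0.1 kcal/mol; this step is one of the 189 steps counted.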